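Start with what the forecaster could see, and what it could not. It had the two drawn molecules, the list of bonds that change, the method and the question; it had no number from the calculation. You are in the same position for the next minute. To fix the names, partner A is `[CH2:4]=[CH:6]/[CH:3]=[CH:7]/[N+](=O)[O-]`, which bears C3, C4, C6 and C7, and partner B is `O=C/[CH:5]=[CH:1]/C(F)(F)F`, which bears C1 and C5. In partner A the nitro group stands on C7 and C4 is a bare methylene end. In partner B the trifluoromethyl group stands on C1 and the aldehyde group on C5. Two new bonds, C4-C1 and C7-C5, close a ring, giving `O=C[C@H]1[C@@H]([N+](=O)[O-])C=CC[C@@H]1C(F)(F)F`.

How high should the climb be? The forecaster reasoned that the nitro group pulls density out of one molecule and that the aldehyde and trifluoromethyl groups pull density out of the other. It reasoned that the two would therefore be poorly matched, so the barrier should exceed that of a plain diene with an activated alkene.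

And the two new bonds? The forecaster expected them to be unequal. It thought, mistakenly, that C4 would be the more nucleophilic end, because the nitro group should deplete C7; in fact the conjugated nitro group makes C4 the electrophilic end. It thought that C1 would be the more electrophilic carbon of its molecule. So C4-C1 should be the tighter contact at the saddle point, and C7-C5 was expected to stay wider. With one bond advanced and the other not, the forecaster judged that the transition state would be central.

Now to the optimised saddle point, where the reacting atoms form a ring of six atoms in the endo arrangement. Take the methylene end to begin with: the geometry has C4-C1 at 2.14 Å at the transition state. On this distance, the forecast of 2.15 Å for C4-C1 is 0.01 Å longer than the calculated value and counts as a hit. What about the nitro-bearing end? There the structure shows C7-C5 at 2.44 Å. The forecast of 2.50 Å for C7-C5 is 0.06 Å longer than the calculated value and counts as a hit.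

Next you want the height of the climb, and that needs a convention: unless something else is named, an energy here is an electronic energy at ωB97M-V/def2-TZVP on geometries from B3LYP-D3(BJ)/def2-SVP in the gas phase, and a barrier is counted from the separated molecules. The calculation gives a barrier of 14.4 kcal/mol in electronic energy above the separated molecules at ωB97M-V/def2-TZVP//B3LYP-D3(BJ)/def2-SVP in the gas phase. For that height, the blind forecast of 23.0 kcal/mol for the barrier in electronic energy above the separated molecules at ωB97M-V/def2-TZVP//B3LYP-D3(BJ)/def2-SVP in the gas phase lies 8.6 kcal/mol over the calculated value.

Where along the way does the saddle point sit? You need a measure of how far each bond has come. A word on that measure: the bond orders are of Wiberg's kind, in the IAO basis and the charges are IAO charges, at B3LYP-D3(BJ)/def2-SVP. By this measure C4-C1 has made 42% of its change in bond order at the transition state, and C7-C5 has made 23% of its change in bond order. Across both, the two forming bonds have made 33% of their change in bond order on average. As to the position, the blind forecast that the transition state would be central does not hold: the transition state is early.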